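`FC(F)[C:2]([C:1]1=[C:3]([CH3:5])CCCC1)=[O:7]`

Bonds to account for: H5-O7 has to be made and H5-C5 has to be broken, across `FC(F)[C:2]([C:1]1=[C:3]([CH3:5])CCCC1)=[O:7]>>FC(F)/[C:2](=[C:1]1\CCCC[C:3]1=[CH2:5])[OH:7]`. As drawn, from left to right, this step is a [1,5] sigmatropic shift of hydrogen from a methyl group, cis to the carbonyl group, to the oxygen of an enone or enal, giving a dienol.

The reactant is a six-membered carbocycle with one ring double bond, C1-C3, and four methylene groups closing the ring between those two carbons. C1 carries the carbonyl carbon C2, double-bonded to O7. C2 also bears a difluoromethyl group. C3 carries the methyl carbon C5, which holds H5 and two other hydrogens. The reacting atoms form the chain C5, C3, C1, C2, O7, with H5 on its C5 end. Along that chain C5-C3 rises to a double bond, C1-C2 rises to a double bond, C3-C1 drops to a single bond and C2-O7 drops to a single bond. New in the product: C5 is a methylene end on C3, C2 bears a hydroxyl group beside the difluoromethyl group, and both carbon-carbon double bonds lie outside the ring.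

In the steps of this class one molecule passes through the saddle point; either barrier is a height above the reactant at its lowest located minimum; energies, harmonic frequencies and geometries are from B3LYP-D3(BJ)/def2-SVP, gas phase. To the electronic barrier is added the change in zero-point energy, the energy that a molecule's vibrations keep even at absolute zero. The correction of -2.8 kcal/mol carries this step's electronic barrier, 30.4 kcal/mol, to the barrier with zero-point energy, 27.6 kcal/mol. Four in five corrections among 225 counted steps of this class fall between -2.8 kcal/mol and -2.5 kcal/mol; the median is -2.6 kcal/mol; the step told here lies at the lower end of that range. Take 2.6 kcal/mol off a further step's electronic barrier to estimate its barrier with zero-point energy; of the class's counted steps at least four in five lay within the margin, 0.2 kcal/mol. On this step the rule predicts 27.8 kcal/mol, the calculation finds 27.6 kcal/mol, 0.2 kcal/mol away, inside the margin.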